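`C[C:6]#[N+:1][N-:9]/[C:3](C)=[N:2]/c1cccc(Cl)c1`

Read from the structures, a methyl group sits on C6, a second methyl group sits on C3, and a chlorophenyl group, with its chlorine meta to the point of attachment, sits on N2: `C[C:6]#[N+:1][N-:9]/[C:3](C)=[N:2]/c1cccc(Cl)c1>>C[c:6]1[n:1][n:9][c:3](C)[n:2]1-c1cccc(Cl)c1`. As drawn, from left to right, this step is a ring closure of an N-imidoyl nitrile imine to a 4H-1,2,4-triazole. The reactant is an open chain in which C6, N1, N9, C3 and N2 are linked in that sequence. Its nitrile imine part spans C6, N1 and N9: C6 is triply bonded to N1, N1 carries the formal positive charge and N9 the formal negative charge. N9 is singly bonded to C3, the imidoyl carbon, and C3 is doubly bonded to N2. The two ends of this chain are C6 and N2. C6-N2 forms and closes a five-membered ring. C6-N1, a triple bond in the reactant, is a double bond in the product. N9-C3 rises to a double bond, and C3-N2 drops to a single bond. In the product no atom carries a formal charge. A barrier is counted from the reactant at its lowest located minimum; the barriers told here are electronic energies, all at B3LYP-D3(BJ)/def2-SVP; the structures are the gas-phase ones throughout, and a solvent model is laid on them in single-point calculations. In the gas phase this step's barrier is 5.3 kcal/mol; in a conductor-like polarizable continuum model of acetonitrile it is 6.2 kcal/mol; the shift with the change of medium is +0.9 kcal/mol. Looking at all 44 counted steps of this class, the barrier shifts by a median of +0.9 kcal/mol, in eight of ten steps by +0.3 kcal/mol to +1.4 kcal/mol; this step is one of the counted; it lies within that span. Should a further step of the class come up, add 0.9 kcal/mol to the value in the gas phase, and the result estimates that step's barrier in the conductor-like model of acetonitrile, in most cases within 0.6 kcal/mol, the span's greatest distance from the median; the margin tells how well the one medium's barrier can stand in for the other's, nothing on the continuum model's accuracy; with 0.6 kcal/mol of margin on 0.9 kcal/mol, eight cases of ten share the sign of the shift, while its size runs from +0.3 kcal/mol to +1.4 kcal/mol. For the step at hand, 5.3 kcal/mol plus 0.9 kcal/mol gives 6.2 kcal/mol, the very value computed in the conductor-like model of acetonitrile, to the tenth; the barrier in the gas phase, left as it is, lies 0.9 kcal/mol from the value computed in the conductor-like model of acetonitrile.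

How often such an estimate holds was counted on some computed cases of the class; for further cases it may hold less often.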